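The phenyl member: `c1ccc([CH:8]=[N+:7]=[N-:6])cc1.FC(F)(F)[C:9]#[CH:4]>>FC(F)(F)[C:9]1=[CH:4][N:6]=[N:7][C@@H:8]1c1ccccc1`

The phenylsulfonyl member: `O=S(=O)(c1ccccc1)[CH:8]=[N+:7]=[N-:6].FC(F)(F)[C:9]#[CH:4]>>O=S(=O)(c1ccccc1)[C@H:8]1[N:7]=[N:6][CH:4]=[C:9]1C(F)(F)F`

Read from left to right, both reactions drawn here are of one class: each is a 1,3-dipolar cycloaddition of a diazo compound to an alkyne.

One swap separates the phenyl member from the phenylsulfonyl member: the group on C8. In the phenyl member, C8 is bonded straight to a carbon of the phenyl ring. In the phenylsulfonyl member, C8 is bonded to a sulfur that carries two oxygens, and the phenyl ring is bonded to that sulfur. Nothing else in the drawings differs. Worth noting for later: the changed group sits directly on a reacting atom, C8.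

Each diazo compound is the chain C8, N7, N6: C8 has one hydrogen plus the group, N7 carries the formal positive charge, and N6 the formal negative charge. The partner is the same terminal alkyne in both, with C9 triple-bonded to C4, a trifluoromethyl group on C9 and one hydrogen on C4.

Two new bonds form: C8-C9 and N6-C4. Each end of the diazo chain is tied to one alkyne carbon, and no atom is lost. C8-N7 drops to a single bond, and C9-C4 drops to a double bond.

Each product is a neutral ring of five atoms, running C8, N7, N6, C4, C9 and back to C8, with double bonds between N6 and N7 and between C4 and C9. C8 is now a stereocentre, drawn as one enantiomer, and it holds the hydrogen and the phenyl or phenylsulfonyl group. The trifluoromethyl group ends up on the neighbouring ring carbon, C9.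

Each structure is the one optimised at B3LYP-D3(BJ)/def2-SVP, whatever the level of its energy; a barrier means, for both members, the height above the separated molecules; a gap is called only where it is larger than 1.0 kcal/mol; every barrier below is an electronic energy in the gas phase.

At B3LYP-D3(BJ)/def2-SVP, the phenyl member has a barrier of 6.4 kcal/mol and the phenylsulfonyl member one of 9.2 kcal/mol; the gap is 2.8 kcal/mol, and the lower barrier is the phenyl member's.

For the phenyl member the barrier at ωB97M-V/def2-TZVP is 10.2 kcal/mol, for the phenylsulfonyl member it is 15.7 kcal/mol: the phenyl member has the lower one, by 5.5 kcal/mol.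

The change from B3LYP-D3(BJ)/def2-SVP to ωB97M-V/def2-TZVP moves the phenyl member's barrier by +3.8 kcal/mol and the phenylsulfonyl member's by +6.5 kcal/mol; the gap between the two, counted as the phenylsulfonyl member's barrier less the phenyl member's, changes from +2.8 kcal/mol to +5.5 kcal/mol, by 2.7 kcal/mol.

Over 327 counted pairs, made of 313 reactions of this class, the sizes of the moves have these medians: 3.5 kcal/mol for a barrier, 0.4 kcal/mol for a gap; for eight of ten gaps the move is 1.1 kcal/mol or less; of the 226 pairs whose gap is called at B3LYP-D3(BJ)/def2-SVP, the order is kept at ωB97M-V/def2-TZVP by 209, turned round by 4 and too close to call for 13; this pair is one of those counted.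

For a further pair of this class, the gap at B3LYP-D3(BJ)/def2-SVP stands for the gap at ωB97M-V/def2-TZVP, give or take 1.1 kcal/mol in eight cases of ten; a barrier by itself moves by 3.5 kcal/mol in the median, at least twice as far as a gap (0.4 kcal/mol); what is counted is how the change of level carries through a pair, not the error of either level.

Here the gap moves by 2.7 kcal/mol and so lies beyond the 1.1 kcal/mol that eight of ten keep; the phenyl member has the lower barrier at B3LYP-D3(BJ)/def2-SVP and at ωB97M-V/def2-TZVP alike: the order holds.

How often such an estimate holds was counted on some computed cases of the class; for further cases it may hold less often.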